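The question: for the step `[CH2:1]=[N+:3]=[N-:7].c1coc(C[C:2]#[CH:9])n1>>c1coc(C[C:2]2=[CH:9][CH2:1][N:3]=[N:7]2)n1`, how high is the barrier, how long are the two new bonds at the transition state, and what does that transition state look like?

Seeing the two structures, the forecaster pictured the diazo compound as a dipole adding across the carbon-carbon triple bond. As drawn, from left to right, this step is a 1,3-dipolar cycloaddition of a diazo compound to an alkyne. Partner A is `[CH2:1]=[N+:3]=[N-:7]`, which bears C1, N3 and N7, and partner B is `[CH:9]#[C:2]Cc1ncco1`, which bears C2 and C9.

The drawings settle the bookkeeping. Two bonds form, C1-C9 and N7-C2, and they close a five-membered ring made of C1, N3, N7, C2 and C9. C1-N3 drops to a single bond. C9-C2 is drawn triple in partner B and double in the product. C9 is the terminal carbon of the triple bond, and C2 carries a methylene link to the oxazole ring.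

The forecaster reasoned that C1 would be the nucleophilic end, since the electron density of the dipole should sit on that carbon. It reasoned that C1 would seek the terminal carbon C9 as the more electrophilic end of the triple bond. It thought that N7 would then close onto C2. The forecaster assumed that the methylene link would keep the oxazole ring from conjugating with the triple bond.

For the barrier, the forecaster reasoned from parent additions of this dipole to simple alkynes. It assumed that the substituent would slightly raise the frontier orbital energies of the triple bond. It expected a little extra cost at C2 as well.

The forecaster expected both forming distances to stay long relative to the final single bonds. It expected the alkyne to stay close to linear. It concluded that the transition state would be early.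

Now the calculation. It locates a saddle point with a single imaginary frequency of 470i cm-1, and the path runs in one stage. At this saddle point the reacting atoms form a ring of five atoms.

The optimised structure has C1-C9 measuring 2.24 Å at the transition state. The forecast of 2.20 Å for C1-C9 came out 0.04 Å too short, which counts as a hit. The other forming bond shows N7-C2 measuring 2.38 Å, and on this distance the forecast of 2.45 Å for N7-C2 came out 0.07 Å too long, which counts as a hit. The ring closes with C1-C9 measuring 1.49 Å at the product end of the path and N7-C2 measuring 1.44 Å.

Next comes the bonding. For this, the charges are IAO charges and the bond orders are of Wiberg's kind, in the IAO basis, at B3LYP-D3(BJ)/def2-SVP. The forming bonds stand at a C1-C9 bond order of 0.31 at the transition state and an N7-C2 bond order of 0.23. Inside the two partners the computed structure has a C1-N3 bond order of 1.33, a C9-C2 bond order of 2.58 and an N3-N7 bond order of 2.30. The two forming bonds have made 25% of their change in bond order on average. The blind forecast that the transition state would be early holds: this is an early transition state.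

The energies remain. Unless something else is named, an energy here is an electronic energy at PBE0-D3(BJ)/def2-TZVP on geometries from B3LYP-D3(BJ)/def2-SVP in the gas phase and a barrier is counted from the complex of the two partners. Over the whole step the calculation gives a -60.6 kcal/mol reaction energy in electronic energy between the minima at the two ends of the path at PBE0-D3(BJ)/def2-TZVP//B3LYP-D3(BJ)/def2-SVP in the gas phase. The climb to the saddle point comes out as a 15.4 kcal/mol barrier in electronic energy above the complex of the two partners at PBE0-D3(BJ)/def2-TZVP//B3LYP-D3(BJ)/def2-SVP in the gas phase. The blind forecast of 15.0 kcal/mol for the barrier in electronic energy above the complex of the two partners at PBE0-D3(BJ)/def2-TZVP//B3LYP-D3(BJ)/def2-SVP in the gas phase came out 0.4 kcal/mol too low, which counts as a hit.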